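`[Ru:1]<-1([Cl])(<-[CH:2](=[CH2:4]1)CNC(=O)[C@H]1NC(=O)CC1)([Cl])(<-[P:3](C1CCCCC1)(C1CCCCC1)C1CCCCC1)=[CH:5]C`

Both sides of this step keep the methyl group on C5, the side chain on C2 with its amide and its lactam ring, and the other ligands on the metal. Treat all of them as spectators, and your question comes down to this: what does the alkene do to the carbene on ruthenium? Look at the step first: `[Ru:1]<-1([Cl])(<-[CH:2](=[CH2:4]1)CNC(=O)[C@H]1NC(=O)CC1)([Cl])(<-[P:3](C1CCCCC1)(C1CCCCC1)C1CCCCC1)=[CH:5]C>>[Ru:1]1([C@@H:5]([CH2:4][C@@H:2]1CNC(=O)[C@@H]1CCC(=O)N1)C)(<-[P:3](C1CCCCC1)(C1CCCCC1)C1CCCCC1)([Cl])[Cl]`. At the start, Ru1 is double-bonded to C5, and C2 and C4 form the alkene, with C4 as its bare methylene end and the side chain on C2. The step is a cycloaddition of a bound alkene to a ruthenium-carbon double bond. Read the drawing this way. An arrow marks a ligand atom that lends electrons to the metal, and arrows from neighbouring carbons stand for one side-on hold. In the starting complex Ru1 bears tricyclohexylphosphine and two chloride ligands. Now follow the carbons. In the drawing C5-C4 forms; the side-on hold of the alkene gives way to a bond from C2 to Ru1. The end is a metallacyclobutane, a ring of Ru1, C5, C4 and C2, with the methyl group on C5, the side chain on C2 and only hydrogens on C4. The drawing leaves it out, but at the end C4 is in contact with Ru1. Keep that contact in mind when the lengths come up. OrbMol v2 (a neural network potential) gave structures and energies; OrbMol v2 approximates ωB97M-V/def2-TZVPD, and a small network taught at this level on like steps corrected both geometries and energies. All three points were calculated as singlets.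

The forecaster had the structures, the type of step, the method and a remark on the start, and no number. The forecaster judged that the strongly donating tricyclohexylphosphine kept the metal electron-rich, while its size crowded the site where the ring had to form. It reasoned that the unhindered methylene C4 attacked the electrophilic carbene carbon C5 while the substituted C2 stayed on the metal, which put both substituents on the alpha carbons and left the beta carbon bare, a favourable pattern. It judged that any contact between the side chain's amide hydrogens and a chloride in the starting minimum survived in part and changed the barrier little. It reasoned that a concerted, symmetry-allowed closure with strong back-donation into the alkene was intrinsically easy, with most of the cost going into rotating the carbene and alkene into alignment and loosening the alkene's hold. It expected the phosphine's bulk and the weaker activation of this catalyst type to add a little to that cost. It expected a fairly early to central saddle point, the metallacycle being near the alkene complex in energy, and with it a forming bond that stayed long.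

How much does the step cost, then? Gas-phase electronic energy is meant, counted from the starting form. The climb from the alkene complex is a barrier of 1.9 kcal/mol. The barrier is that of a single starting conformer. And where does the step finish? The end lies at -0.2 kcal/mol against the start, which counts as level. One barrier of the step, forward or back, lies near the method's error. Zero-point energy is left out of the electronic energies. Now the lengths, starting with the new bond. C5-C4 runs from 2.05 Å in the transition structure to 1.62 Å in the second minimum. Next comes the old alkene bond. At the transition state C2-C4 comes to 1.42 Å; it is 1.36 Å in the first minimum and 1.55 Å in the second minimum. Then the carbene link. Ru1-C5 is 1.83 Å in the first minimum, 1.86 Å at the saddle point and 1.95 Å in the second minimum. Then the metal and the ring carbons of the former alkene. Ru1-C2 moves from 2.14 Å at the saddle point to 1.99 Å in the second minimum. At the transition state Ru1-C4 is 2.26 Å, in the second minimum 2.21 Å. Last, the phosphine. Ru1-P3 is 2.34 Å in the first minimum, 2.39 Å in the transition state and 2.39 Å in the second minimum. The remaining steps of the cycle were not computed. Now set the forecast beside the calculation. On the barrier the forecaster offered 9.0 kcal/mol, which is 7.1 kcal/mol too high. The guess for C5-C4 at the transition state, 2.12 Å, was 0.07 Å too long.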